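Two reactions, each as drawn: `C[c:3]1o[c:9](N)[n:8][cH:6]1>>C[C:3]12O[C:9]1(N)[N:8]=[CH:6]2` and `C#C[c:11]1[cH:12]cn[nH:1]1>>C#C[C@@H:11]1[C+:12]=C[N-][NH:1]1`. When an amino methyl oxazole closes a carbon-carbon bond across its own ring, and an ethynyl pyrazole passes a hydrogen from one ring carbon to the next, how far apart do the two barriers stand in electronic energy, how far apart in free energy, and how much does the gap move on the way?

I take no answer on trust, and I begin with what the drawings alone can vouch for.

Take the first reaction. The reactant is an oxazole, a five-membered ring with one oxygen and one nitrogen in it. Going round from the oxygen, the ring atoms are C9, N8, C6 and C3. C9 bears the amino group, C3 bears the methyl group, and C6 bears a hydrogen. C3 and C9 are the two neighbours of the oxygen, one on each side, and in the reactant they are not bonded to each other. No bond breaks here. The bond C9-C3 forms, across the ring. The drawn double bonds move round: C3-C6 drops to a single bond, C9-N8 drops to a single bond, and C6-N8 rises to a double bond. The product is bicyclic. A three-membered ring of the oxygen and two carbons shares the new bond with a four-membered ring that holds the nitrogen. C3 and C9 each end with four single bonds. The methyl group and the amino group stay where they were, and no formal charge is drawn on either side of the arrow.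

Now the second reaction. The reactant is a pyrazole, a five-membered ring with two nitrogens side by side. N1 is the nitrogen that bears a hydrogen. C11, next to N1, bears the ethynyl group. C12, next to C11, bears the hydrogen H12. Here the heavy atoms keep their neighbours, and it is H12 that moves. C12-H12 breaks, and C11-H12 forms. In the drawing C11-C12 drops to a single bond. At the transition state three of the four named atoms, C11, C12 and H12, form a ring. In the product C11 has four single bonds, to the ethynyl group, to the former H12, to C12 and to N1. C12 is left with no hydrogen, a positive formal charge, and a double bond to the remaining ring carbon. The ring nitrogen that has no hydrogen is drawn with a negative formal charge. The ring count is unchanged, and the ethynyl group is untouched.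

Where are the two alike, going by the drawings? Each reactant is a five-membered ring with two heteroatoms and three ring carbons, each keeps every one of its atoms, and each ends with a ring carbon that has four single bonds where it had three partners at the start. Where do they part? One makes a carbon-carbon bond and two small rings, the other trades one carbon-hydrogen bond for another. One product is drawn without charges, the other with a plus and a minus. The substituents differ too: methyl and amino here, ethynyl there. Read off the drawings, in the second reaction a hydrogen is among the atoms whose bonds form or break, in the first reaction none is; both start from one molecule and end as one.

Each barrier is counted from the minimum at the reactant end of the path; all stand at ωB97M-V/def2-TZVP on geometries from B3LYP-D3(BJ)/def2-SVP in the gas phase. A frequency calculation at B3LYP-D3(BJ)/def2-SVP gives the zero-point and thermal terms; the temperature is 298.15 K. From electronic energy to free energy, the first reaction's barrier in kcal/mol reads 86.6 (electronic energy), 83.8 (zero-point energy added), 83.9 (enthalpy), 83.7 (free energy, harmonic, 1 atm), 83.7 (free energy, low modes after Grimme, 1 M). For the second reaction, in kcal/mol: 84.9 in electronic energy, 81.4 with zero-point energy, 81.4 as an enthalpy, 81.5 as a free energy (harmonic, 1 atm), 81.4 as a free energy (low modes after Grimme, 1 M). From 1 atm to 1 M neither free-energy barrier moves: in each reaction one species becomes one saddle point. The low modes' treatment after Grimme moves the first reaction's barrier by about +0.1 and the second's by about 0.0 kcal/mol in the last step, apart from the standard state.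

Ring closure on one side, hydrogen shift on the other: zero-point energy shifts the second reaction's barrier by -3.5 and the first reaction's by -2.8 kcal/mol; 0.7 kcal/mol lies between the two steps, and the lower one is the second reaction's. A sceptic wants to see where the hydrogens are. Counted off the drawing, the oxazole has six bonds to hydrogen: three in the methyl group, two in the amino group and one on C6. The pyrazole has four: one at the ethynyl end, one on N1, one on C12, and one on the remaining ring carbon. In the calculation, above 2,500 cm-1 the first reaction has six modes in the reactant and six at the saddle point, the second four and three; in both the first count equals the number of bonds to hydrogen atoms. C12-H12 is the one of the pyrazole's four that breaks. Sorted by the calculation, of the two zero-point steps the modes above 2,500 cm-1 give -0.3 in the first reaction and -4.8 kcal/mol in the second, 4.5 kcal/mol apart, the lower in the second reaction; all other modes together give -2.5 in the first and +1.3 kcal/mol in the second. For the ring closure and the hydrogen shift side by side, the zero-point step is the lower where a hydrogen is among the atoms whose bonds form or break, as in 79 of 100 pairs of this kind. The modes above 2,500 cm-1 are the stretches of the bonds to hydrogen; in the second reaction the hydrogen whose bond breaks has no such stretch at the saddle point, and that stretch's zero-point energy comes off the barrier. Held against a crowd of its own kind, the first reaction's zero-point step, -2.8 kcal/mol, lies between the first and the last tenth of the 5,257 reactions from one molecule with no hydrogen among the atoms whose bonds form or break: median -1.9, first and last tenth -3.3 and -0.8 kcal/mol. The pyrazole shift gets the same test: -3.5 kcal/mol is the second reaction's zero-point step; the 830 reactions from one molecule, where a hydrogen goes from carbon to carbon, have a median of -3.7, with the first tenth at -5.2 and the last at -2.7 kcal/mol: it lies between the two tenths. Back to the opening question on the oxazole closure and the pyrazole shift: the first reaction's barrier less the second's is +1.7 kcal/mol in electronic energy and +2.3 kcal/mol in free energy (low modes after Grimme, 1 M): the gap moves by no more than 1.0 kcal/mol.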